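`C[S@@H+:7][Si-:1](c1cc(F)cc(F)c1)c1cc(F)cc(F)c1`

Two bonds are our business today: Si1-H7 forms and S7-H7 breaks, in the reaction `C[S@@H+:7][Si-:1](c1cc(F)cc(F)c1)c1cc(F)cc(F)c1>>C[S:7][SiH:1](c1cc(F)cc(F)c1)c1cc(F)cc(F)c1`. The step drawn here, read from left to right, is a shift of a hydrogen from sulfur to silicon in the Lewis adduct of a silylene with a single thiol molecule, the second half of the insertion into the S-H bond, computed in the gas phase.

Read the left side with me, atom by atom. What do you find at S7? A methyl group, H7 and Si1: three neighbours and a formal positive charge. And at Si1? S7 and two benzene rings, each ring bearing two fluorine atoms: again three neighbours, this time with a formal negative charge. So the left side holds two formal charges of opposite sign on two bonded atoms, and the molecule as a whole is neutral.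

Now the right side. What does S7 carry there? The methyl group and Si1: two neighbours and no formal charge. And Si1? H7, S7 and both rings: four neighbours and no formal charge either. Compare the two drawings and you see that the methyl group and the two rings stand on both sides alike, and that S7 and Si1 are bonded on both sides. H7 is the one atom that changes its partner, and the formal charges are gone from the drawing on the right.

Two conventions come next, and then you can walk the path with me. Unless something else is named, an energy here is an electronic energy at B3LYP-D3(BJ)/def2-SVP in the gas phase and a barrier is counted from the minimum at the reactant end of the path. By bond order is meant the Wiberg bond order in the IAO basis.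

Now to the path itself. Keep your eye on H7 and on its two bonds, Si1-H7 and S7-H7. 1% of the way along the stretch of the path in which the bonds change, the electronic energy at B3LYP-D3(BJ)/def2-SVP in the gas phase lies 7.0 kcal/mol above the minimum at the reactant end of the path; Si1-H7 measures 2.34 Å (bond order 0.05), S7-H7 measures 1.36 Å (0.92).

Where does the transition state lie? The transition state comes at 59% of the stretch of the path in which the bonds change. And how far have the two bonds changed at that saddle point? The two forming and breaking bonds have made 55% of their change in bond order at the transition state, on average: by that measure (under 40% early, over 60% late) it is central; where it lies on the way, in per cent of the stretch, is another measure. How high does the saddle point stand? The climb comes out as a 14.3 kcal/mol barrier above the minimum at the reactant end of the path, in electronic energy at B3LYP-D3(BJ)/def2-SVP in the gas phase. Beside it stands a 17.1 kcal/mol barrier above the minimum at the reactant end of the path, in electronic energy at ωB97M-V/def2-TZVP//B3LYP-D3(BJ)/def2-SVP in the gas phase.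

Go on along the path now, and look once more at the same two bonds to H7, Si1-H7 and S7-H7. 90% of the way along the stretch of the path in which the bonds change, the electronic energy at B3LYP-D3(BJ)/def2-SVP in the gas phase lies 9.5 kcal/mol above the minimum at the reactant end of the path; Si1-H7 measures 1.53 Å (bond order 0.80), S7-H7 measures 1.95 Å (0.15).

From the point at 90% of that stretch the energy has 55.3 kcal/mol yet to fall to the minimum at the product end of the path. The whole step has a -45.8 kcal/mol reaction energy between the minima at the two ends of the path, in electronic energy at B3LYP-D3(BJ)/def2-SVP in the gas phase.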